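`CC(=O)[N-:5]/[N+:2](C)=[N:3]/C.CO[CH:4]=[CH2:9]>>CO[C@@H:4]1[N:5](C(C)=O)[N:2](C)[N:3](C)[CH2:9]1`

`CC(=O)[N-:5]/[N+:2](C)=[N:3]/C.C[CH:4]=[CH2:9]>>CC(=O)[N:5]1[N:2](C)[N:3](C)[CH2:9][C@H:4]1C`

As drawn, from left to right, either reaction is a 1,3-dipolar cycloaddition of an azimine to an alkene.

One group separates the two drawings: C4 of the alkene bears a methoxy group in the methoxy member and a methyl group in the methyl member. The alkene is methyl vinyl ether in the methoxy member and propene in the methyl member; in each, C4 also carries one hydrogen and is double-bonded to C9, a methylene end. The azimine is the same molecule in both: a chain of three nitrogens, N5, N2 and N3. N5 carries an acetyl group and the formal negative charge, N2 carries a methyl group and the formal positive charge, and N3, joined to N2 by a double bond, carries the other methyl group. In both reactions two bonds form, N3-C9 and N5-C4, and no bond is drawn as breaking. C9-C4 drops to a single bond, and N3-N2 drops to a single bond. The changed group stands directly on a reacting atom: C4 is one end of the new bond N5-C4. Each product is a neutral saturated ring of five atoms, N5, N2, N3, C9 and C4, with the acetyl group on N5, a methyl group on each of N2 and N3, and the methoxy or methyl group on C4.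

At 1.0 kcal/mol or less a gap counts as too close to call; the geometries come from B3LYP-D3(BJ)/def2-SVP for both kinds of energy, the harmonic frequencies from the same level; for either member a barrier is the height above the separated molecules; the barriers are given at B3LYP-D3(BJ)/def2-SVP, in the gas phase, all of them; a zero-point-corrected energy holds the electronic energy and the zero-point energy of the harmonic vibrations. Each member's transition state is the exo one; the endo paths are not compared here. In electronic energy the calculation gives 5.0 kcal/mol for the methoxy member and 6.5 kcal/mol for the methyl member; the methoxy member's is the lower by 1.5 kcal/mol. The methoxy member's barrier stands at 6.6 kcal/mol and the methyl member's at 8.4 kcal/mol in the zero-point-corrected energy; between the two lies a gap of 1.8 kcal/mol, the methoxy member being the lower. Between electronic energy and the zero-point-corrected energy the two barriers move by +1.6 kcal/mol (the methoxy member) and +1.9 kcal/mol (the methyl member); the methyl member's barrier less the methoxy member's makes a gap of +1.5 kcal/mol before the change and of +1.8 kcal/mol after, a move of 0.3 kcal/mol. Among 189 counted pairs that 162 reactions of the class form, a single barrier moves by a median of 1.7 kcal/mol, the gap of a pair by a median of 0.2 kcal/mol, signs left aside; eight of ten gaps stay within 0.4 kcal/mol; of the 117 pairs whose gap is called in electronic energy, the order in the zero-point-corrected energy is the same in 112, the reverse in none and too close to call in 5; the count takes in this pair too. If a further pair of this class is in question, take the gap in electronic energy as the estimate of the gap in the zero-point-corrected energy, usually to within 0.4 kcal/mol; a barrier by itself moves by 1.7 kcal/mol in the median, at least twice as far as a gap (0.2 kcal/mol); these numbers are on the change of the kind of energy alone, not on how true the harmonic treatment is. Worked on this pair: a move of 0.3 kcal/mol, within the allowance of 0.4 kcal/mol; the order of the two holds, with the methoxy member the lower in electronic energy as in the zero-point-corrected energy.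

How often such an estimate holds was counted on some computed cases of the class; for further cases it may hold less often.

For steps of this kind the more reliable ωB97M-V/def2-TZVP puts the electronic barrier about 7 kcal/mol higher than B3LYP-D3(BJ)/def2-SVP does.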